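`C=[CH:2][CH:5](N)/[C:6](C)=[CH:3]\[NH2:4]`

The bonds that change lie in a ring of six atoms: C2, C5, C6, C3, N4 and H4. In the reactant `C=[CH:2][CH:5](N)/[C:6](C)=[CH:3]\[NH2:4]` this ring is open between H4 and C2. C5 is a saturated carbon that carries an amino group, the vinyl group that begins at C2, and C6. C6 bears a methyl group and is drawn with a double bond to C3, and C3 holds the amino nitrogen N4, one of whose hydrogens is H4. The products are `[H]/[N:4]=[CH:3]/[C:6](C)=[CH:5]/N` and `C=[CH2:2]`. Three bonds are made or lost between the two drawings. C2-H4 forms. N4-H4 breaks. C5-C2 breaks, which releases the vinyl group, with the former H4 on C2, as ethene. Within the remaining chain the double bonds shift by one position. C3-N4 rises to a double bond. C3-C6 drops to a single bond. C6-C5 rises to a double bond. The drawings leave several questions open. How long are the three forming and breaking bonds at the saddle point? Which of them has come further, the hydrogen transfer or the carbon-carbon cleavage? How high is the barrier, and how do the two sides compare in energy?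

The RGD1 data set reports no path followed from this saddle point at a DFT level; it assigned the saddle point to this reaction with a trained classifier. The saddle point and the energies are the set's: electronic energies at B3LYP-D3/TZVP in the gas phase, each side as the set optimised it, each molecule on its own. Ours, at B3LYP-D3(BJ)/def2-SVP on the set's geometries, are the bond orders (Wiberg, IAO basis) and the IAO charges.

The optimised saddle point has C2-H4 at 1.52 Å and N4-H4 at 1.18 Å and C5-C2 at 2.31 Å at the transition state. The hydrogen transfer consists of two bonds to H4, and on these N4-H4 and C2-H4 are about equally far along at the transition state. In shares of the change, C2-H4 stands at 35% of its change in bond order at the transition state, and N4-H4 stands at 37% of its change in bond order. For the carbon-carbon bond, C5-C2 stands at 68% of its change in bond order. Set against the hydrogen transfer, C5-C2 is further along than N4-H4 at the transition state. The bond orders themselves say the same of the two breaking bonds: the bond order of N4-H4 at the transition state, 0.57, is larger than that of C5-C2, 0.32. How does the chain respond? The three chain bonds appear as C3-N4 with a bond order of 1.40 at the transition state, C3-C6 with a bond order of 1.44 and C6-C5 with a bond order of 1.29. On the position of the saddle point between the two sides, on average the three forming and breaking bonds stand at 46% of their change in bond order, and the transition state is central. The energies come next. The calculation finds a barrier above the reactant that comes to 49.0 kcal/mol. The two sides differ by a reaction energy of 10.6 kcal/mol. The back reaction, in which ethene adds to the conjugated imine, has a 38.5 kcal/mol reverse barrier above the separate products.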